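`N#CC[C:3]#[N+:9][S-:8].C/[CH:1]=[N:6]/C`

Two bonds have to be made, C3-C1 and S8-N6, and none has to be broken outright: `N#CC[C:3]#[N+:9][S-:8].C/[CH:1]=[N:6]/C>>C[C@@H:1]1[C:3](CC#N)=[N:9][S:8][N:6]1C`. As drawn, from left to right, this step is a 1,3-dipolar cycloaddition of a nitrile sulfide to an imine. This way round is one of two ways in which these two partners could add; calculation alone does not settle which way such partners take in an experiment. On the left stand two separate molecules. One is `N#CC[C:3]#[N+:9][S-:8]`, a nitrile sulfide, a chain of C3, N9 and S8 with a triple bond C3-N9, a formal plus charge on N9 and a formal minus charge on S8. C3 carries a cyanomethyl group, a methylene with a cyano group on it, and N9 and S8 carry no group. The other is `C/[CH:1]=[N:6]/C`, an imine with a double bond C1-N6. C1 carries a methyl group and one hydrogen, and N6 carries a methyl group. On the right stands one molecule, `C[C@@H:1]1[C:3](CC#N)=[N:9][S:8][N:6]1C`, with a five-membered ring and no formal charges. C3-C1 joins the carbon of the nitrile sulfide to the imine carbon, and S8-N6 joins the sulfur of the nitrile sulfide to the imine nitrogen. C3-N9, a triple bond on the left, is a double bond on the right. C1-N6 drops to a single bond. C1 is a stereocentre in the product, and the drawing shows one of its two mirror forms. The geometries, the harmonic frequencies and the energies all come from one level, B3LYP-D3(BJ)/def2-SVP in the gas phase; both reaction energies are taken between the separate, relaxed molecules of the two sides, the reactant side's energy being taken off the product side's; the class is one in which two molecules become one; free energies are for ideal gases at 298.15 K, each species at 1 atm. The electronic reaction energy of this step, -34.1 kcal/mol, becomes -16.1 kcal/mol in free energy: the correction amounts to +18.0 kcal/mol. The entropy term alone comes to +15.3 kcal/mol: the product is one molecule where two moved and turned freely, and that motion is now vibration; zero-point energy and thermal enthalpy make up the other +2.7 kcal/mol of the correction. Class aside, over 22,021 computed steps in which two molecules become one, none larger than 28 non-hydrogen atoms, the corrections centre on a median of +18.1 kcal/mol, with four in five between +16.1 kcal/mol and +19.7 kcal/mol; where no class is known, add 18.1 kcal/mol to the electronic reaction energy and keep a margin of 2.0 kcal/mol. The margin is too narrow for some kinds of joining, though, whose correction is only about 15 kcal/mol. In this class by itself 69 steps are counted: a median correction of +17.5 kcal/mol, with four in five from +15.9 kcal/mol to +18.8 kcal/mol; this step lies inside that range. The reaction energy in free energy of a further step of this class is estimated by its electronic reaction energy plus 17.5 kcal/mol, the margin being 1.6 kcal/mol (how far that range reaches from its median); the margins told here describe the correction's spread, not the reaction energy's accuracy. For this step the count of molecules alone leads to -16.0 kcal/mol, the calculation to -16.1 kcal/mol: a gap of 0.1 kcal/mol, inside the count's margin of 2.0 kcal/mol. Worked with the class's median, -34.1 kcal/mol plus 17.5 kcal/mol comes to -16.6 kcal/mol, 0.5 kcal/mol from the computed -16.1 kcal/mol, inside the class's margin of 1.6 kcal/mol; the nearer estimate is the coarser one. B3LYP-D3(BJ)/def2-SVP puts this step's electronic reaction energy too high: on the same geometries ωB97M-V/def2-TZVP gives -43.9 kcal/mol.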